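Bonds to track in `CC(C)(C(=O)C(F)(F)F)[C:7]#[CH:1].C[S:9][OH:3]>>CC(C)(C(=O)C(F)(F)F)[C:7](=[CH2:1])[S@:9](C)=[O:3]`: C1-H3 and C7-S9 form, O3-H3 breaks. H3 travels from O3 to C1, the terminal alkyne carbon. S9 lands on C7, the alkyne carbon attached to the quaternary carbon, which carries two methyl groups and the ketone with its trifluoromethyl group. O3 stays on S9.

The step drawn here, read from left to right, is a syn addition of a sulfenic acid to an alkyne over five centres, giving the vinyl sulfoxide.

One saddle point connects these two ends, and several numbers can be called its barrier. Which kind of energy is being quoted? From which starting point is it counted? How far apart do the numbers lie?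

Start with the bare quantity. Convention for these notes: the level here is ωB97M-V/def2-TZVP//B3LYP-D3(BJ)/def2-SVP in the gas phase and the kind of energy electronic energy, save where another is named; a barrier is measured from the separated molecules. For this step the calculation finds a barrier in electronic energy above the separated molecules at ωB97M-V/def2-TZVP//B3LYP-D3(BJ)/def2-SVP in the gas phase that comes to 10.7 kcal/mol.

Now through the kinds of energy one at a time, keeping the same zero. Zero-point energy is the vibrational energy that a molecule keeps even in its ground state. With that term included, the step has a barrier in electronic energy with zero-point energy above the separated molecules at ωB97M-V/def2-TZVP//B3LYP-D3(BJ)/def2-SVP in the gas phase that comes to 9.6 kcal/mol. Enthalpy comes next, and here the saddle point stands at a barrier in enthalpy above the separated molecules at ωB97M-V/def2-TZVP//B3LYP-D3(BJ)/def2-SVP in the gas phase that comes to 8.8 kcal/mol. Free energy is the next stop, where the calculation arrives at a barrier in free energy (harmonic, 1 atm) above the separated molecules at ωB97M-V/def2-TZVP//B3LYP-D3(BJ)/def2-SVP in the gas phase that comes to 22.9 kcal/mol. The low modes get their own treatment in a barrier in free energy (low modes after Grimme, 1 atm) above the separated molecules at ωB97M-V/def2-TZVP//B3LYP-D3(BJ)/def2-SVP in the gas phase that comes to 23.3 kcal/mol. Change the standard state and the harmonic treatment gives a barrier in free energy (harmonic, 1 M) above the separated molecules at ωB97M-V/def2-TZVP//B3LYP-D3(BJ)/def2-SVP in the gas phase that comes to 21.0 kcal/mol. Under that same standard state, the low-mode treatment gives a barrier in free energy (low modes after Grimme, 1 M) above the separated molecules at ωB97M-V/def2-TZVP//B3LYP-D3(BJ)/def2-SVP in the gas phase that comes to 21.4 kcal/mol.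

Next, the starting point. The two partners also form a complex at the reactant end of the path, and that minimum is a zero of its own. Here the step has a barrier in electronic energy above the complex of the two partners at ωB97M-V/def2-TZVP//B3LYP-D3(BJ)/def2-SVP in the gas phase that comes to 18.1 kcal/mol. Switching the kind of energy, the same saddle point stands at a barrier in free energy (harmonic, 1 atm) above the complex of the two partners at ωB97M-V/def2-TZVP//B3LYP-D3(BJ)/def2-SVP in the gas phase that comes to 17.1 kcal/mol.

How far apart do the two zeros lie on the geometry method alone? Counted from the complex of the two partners the barrier in electronic energy at B3LYP-D3(BJ)/def2-SVP in the gas phase is 12.4 kcal/mol higher than counted from the separated molecules. One caution: in a basis of this size each partner borrows the other's basis functions once the two are close, which lowers the complex and the transition state by a few kcal/mol against the separated molecules (basis-set superposition).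

Where does the step lead? The step has a -22.5 kcal/mol reaction energy in electronic energy between the minima at the two ends of the path at ωB97M-V/def2-TZVP//B3LYP-D3(BJ)/def2-SVP in the gas phase. The path shows a -14.7 kcal/mol reaction energy in electronic energy between the minima at the two ends of the path at B3LYP-D3(BJ)/def2-SVP in the gas phase.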